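In `FC(F)[CH2:5][OH:3].CC(=O)OC[C:4](C(F)F)=[O:7]>>FC(F)[CH:5]=[O:3].CC(=O)OC[C@H:4](C(F)F)[OH:7]` a difluoromethyl group stands on each of the two reacting carbons, C5 and C4. C5 also carries H5 and the hydroxyl oxygen O3, which holds H3. C4 is the carbonyl carbon, double-bonded to O7, and its remaining neighbour is a methylene group bearing an acetate ester. As drawn, from left to right, this step is an uncatalysed transfer of two hydrogens from an alcohol to a carbonyl group. Reading the two sides against each other, H5-C5 breaks and H5-C4 forms, while O3-H3 breaks and H3-O7 forms. C5-O3 rises to a double bond and C4-O7 drops to a single bond, which leaves the aldehyde `O=CC(F)F` and the hydroxy ester `CC(=O)OC[C@@H](O)C(F)F`.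

The saddle point of this step and the minima on both sides were optimised at B3LYP-D3(BJ)/def2-SVP, and each other level named below is a single point on those geometries. How high does the saddle point stand above the two separated molecules, and how far does that figure differ from level to level? What does each level give for the energy between the two sides? The level is B3LYP-D3(BJ)/def2-SVP in the gas phase, the energies are given in electronic energy and a barrier is counted from the separated molecules, unless something else is named. The geometries' own level yields an 18.2 kcal/mol barrier at B3LYP-D3(BJ)/def2-SVP in the gas phase, in electronic energy, above the separated molecules. The single point on the same basis set, with the dispersion term left off, gives a 25.1 kcal/mol barrier at B3LYP/def2-SVP//B3LYP-D3(BJ)/def2-SVP in the gas phase, in electronic energy, above the separated molecules. The single point with the other basis set comes to a 27.3 kcal/mol barrier at B3LYP-D3(BJ)/def2-TZVP//B3LYP-D3(BJ)/def2-SVP in the gas phase, in electronic energy, above the separated molecules.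

Now the two sides of the step. The geometries' own level returns a reaction energy of -0.1 kcal/mol at B3LYP-D3(BJ)/def2-SVP in the gas phase, in electronic energy, between the separate, relaxed molecules of the two sides. With the dispersion term left off, the calculation gives a reaction energy of 1.2 kcal/mol at B3LYP/def2-SVP//B3LYP-D3(BJ)/def2-SVP in the gas phase, in electronic energy, between the separate, relaxed molecules of the two sides. The other basis set yields a reaction energy of 2.3 kcal/mol at B3LYP-D3(BJ)/def2-TZVP//B3LYP-D3(BJ)/def2-SVP in the gas phase, in electronic energy, between the separate, relaxed molecules of the two sides.

What remains is the size of each shift in the barrier, taken in the same order. Set against B3LYP-D3(BJ)/def2-SVP, B3LYP/def2-SVP//B3LYP-D3(BJ)/def2-SVP raises the barrier, counted from the separated molecules, by 6.9 kcal/mol; both barriers are in electronic energy in the gas phase. For the other basis set, set against B3LYP-D3(BJ)/def2-SVP, B3LYP-D3(BJ)/def2-TZVP//B3LYP-D3(BJ)/def2-SVP raises the barrier, counted from the separated molecules, by 9.1 kcal/mol; both barriers are in electronic energy in the gas phase.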